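In `C/[CH:9]=[CH:4]/[CH:7]=[CH:6]\[C:3](c1cccnc1)=[C:8]=O>>C[C@@H:9]1[CH:4]=[CH:7][CH:6]=[C:3](c2cccnc2)[C:8]1=O`, C3 carries a pyridyl group and stands next to the ketene carbon C8, which bears the oxygen. At the other end of the chain, C9 carries a methyl group and one hydrogen. The step drawn here, read from left to right, is a six-electron ring closure of a dienylketene to a cyclohexa-2,4-dienone. The reactant is an open chain running from C9 through C4, C7, C6 and C3 to C8, with double bonds at C4-C9, C6-C7 and C8-C3 and another double bond from C8 to the oxygen. C8-C9 forms and closes a six-membered ring of carbon atoms. C8-C3 drops to a single bond, C6-C7 drops to a single bond and C4-C9 drops to a single bond, while C3-C6 rises to a double bond and C7-C4 rises to a double bond. In the product, C8 is a ring ketone carbon bonded to C3 and C9, C9 is a stereocentre bearing the methyl group and one hydrogen, and the pyridyl group stands on the ring carbon C3 beside the ketone. Counted from the reactant at its lowest located minimum: electronic energies, gas phase, geometries from B3LYP-D3(BJ)/def2-SVP throughout. At M06-2X/def2-TZVP this step's barrier is 12.8 kcal/mol, at ωB97M-V/def2-TZVP 12.4 kcal/mol: a move by -0.4 kcal/mol. Eight of ten of the 115 steps of its class computed alike show a move between -1.1 kcal/mol and -0.4 kcal/mol, with a median of -0.7 kcal/mol: this step lies at the upper edge of that span. For a next step of this class computed alike, add the class's median to its barrier at M06-2X/def2-TZVP and allow 0.4 kcal/mol either way for the barrier at ωB97M-V/def2-TZVP: eight of ten or more of the counted steps lay inside. Taken as it is, this step's barrier at M06-2X/def2-TZVP misses the one at ωB97M-V/def2-TZVP by 0.4 kcal/mol; with the median added it reads 12.1 kcal/mol and misses by 0.3 kcal/mol: within the allowance. This step belongs to the 115 steps counted.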